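Which bonds have to break in `O=[c:4]1[o:3][c:7](-c2cccc(Cc3ccccc3)c2)[n:2][s:8]1>>O=[C:4]=[O:3].c1ccc(Cc2cccc([C:7]#[N+:2][S-:8])c2)cc1`, and what becomes of C7-N2 and C4-O3?

As drawn, from left to right, this step is a loss of carbon dioxide from a 1,3,4-oxathiazol-2-one to a nitrile sulfide.

Start with the bonds, by their labels. Two bonds break: C7-O3 and S8-C4. Both belong to the ring of the reactant, `O=[c:4]1[o:3][c:7](-c2cccc(Cc3ccccc3)c2)[n:2][s:8]1`. Two more bonds stay in place and change in order: C7-N2 and C4-O3. No bond forms between atoms that were apart.

Now walk round the ring to see where these bonds lie. The ring is five-membered, and its atoms run C4, O3, C7, N2, S8, with S8 bonded back to C4. C4 is a carbonyl carbon: it bears an exocyclic oxygen that has no label, and its ring neighbours are O3 and S8. O3 links C4 to C7. C7 has O3 and N2 as ring neighbours and carries the one substituent of the molecule, a phenyl ring. That phenyl ring has a benzyl group at its meta position, a methylene bridge that leads to a second, unsubstituted phenyl ring. None of the atoms of this substituent bears a label. The nitrogen-sulfur bond of the ring stays intact.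

Cut the two bonds and the ring opens into two molecules. C4-O3 rises to a double bond in `O=C=O`. The other molecule is `[S-:8][N+:2]#[C:7]c1cccc(Cc2ccccc2)c1`: C7 and N2 are now joined by a triple bond, C7 still bears the aryl group, N2 carries a formal positive charge, and S8 is a terminal atom with a formal negative charge.

Counted from the reactant at its lowest located minimum: electronic energies, gas phase, geometries from B3LYP-D3(BJ)/def2-SVP throughout.

This step's barrier is 33.5 kcal/mol at B3LYP-D3(BJ)/def2-SVP and 41.0 kcal/mol at ωB97M-V/def2-TZVP: it moves by +7.5 kcal/mol.

Its class, 97 steps computed alike, has a median of +7.5 kcal/mol for that change, with eight of ten from +6.5 kcal/mol to +8.0 kcal/mol: this step lies inside that span.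

For a next step of this class computed alike: add the class's median to the barrier at B3LYP-D3(BJ)/def2-SVP and allow for 1.0 kcal/mol: so near the sum came to the barrier at ωB97M-V/def2-TZVP in eight of ten or more of these steps.

For this step the sum is 41.0 kcal/mol and the barrier at ωB97M-V/def2-TZVP 41.0 kcal/mol: 0.0 kcal/mol apart, within the allowance.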